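In `c1no[cH:2][n:9]1>>c1n[o+][c-:2][nH:9]1`, N9-H2 has to form and C2-H2 has to break. What changes in this step is this: a hydrogen-nitrogen bond forms and a carbon-hydrogen bond breaks; the class of this step holds steps that start from one molecule, taken from two public data sets and computed anew, that share one pattern of such changes with it. For the class it counts which bonds change and which of them share an atom, nothing else in the molecule; no member has more than 9 non-hydrogen atoms.

The reactant is an oxadiazole: a neutral five-membered ring of two carbons, two nitrogens and one oxygen, drawn with no formal charge on any atom. Round the ring as drawn, the oxygen is bonded to C2, C2 to N9, N9 to the other ring carbon, that carbon to the unlabelled nitrogen, and that nitrogen back to the oxygen. C2 bears one hydrogen, H2, as its only atom outside the ring. N9 bears no hydrogen and has its two ring neighbours as its only partners. The other ring carbon bears a hydrogen of its own. The two changing bonds share H2, and their other ends, C2 and N9, are ring neighbours: H2 shifts from a ring carbon to the ring nitrogen bonded to it, within one molecule. In the product the former H2 stands on N9 and C2 bears no hydrogen; C2 is drawn with a formal negative charge and the adjacent ring oxygen with a formal positive charge, and the molecule as a whole is neutral.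

In this class one molecule passes through the saddle point; level, geometries and harmonic frequencies: B3LYP-D3(BJ)/def2-SVP, gas phase; both barriers count from the minimum at the reactant end of the path. At absolute zero the vibrations still hold energy, the zero-point energy; its change up to the saddle point corrects the electronic barrier. The electronic barrier of this step, 77.2 kcal/mol, becomes 72.8 kcal/mol with zero-point energy: the correction amounts to -4.4 kcal/mol. 197 steps counted for the class: a median correction of -3.7 kcal/mol, four in five between -4.3 kcal/mol and -3.2 kcal/mol; this step's correction lies under that range. With 3.7 kcal/mol taken off, the electronic barrier met the barrier with zero-point energy within 0.6 kcal/mol in at least four of five counted steps; the same serves for a further step of the class. Applied here the rule yields 73.5 kcal/mol, the calculation 72.8 kcal/mol; that leaves 0.7 kcal/mol, which is outside the margin.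

How often such an estimate holds was counted on some computed cases of the class; for further cases it may hold less often.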